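Begin with what the drawing of `C[CH:9]1[C:8](N)=[C:2](C)[C:5]1(C)N` shows. It is a ring of four carbons: C9, C8, C2 and C5. C9 carries a methyl group and one hydrogen. C8 carries an amino group and is drawn with a double bond to C2, which carries a methyl group. C5 carries both a methyl group and an amino group, and it is bonded to C2 and to C9. The product `C/[CH:9]=[C:8](N)\[C:2](C)=[C:5](/C)N` is an open chain with the same substituents on the same carbons.

What has to change between the two drawings? C5-C9 breaks, and with it the ring is gone. C8-C9 rises to a double bond, C8-C2 drops to a single bond, and C2-C5 rises to a double bond. So there is one bond lost and three bonds whose drawn order changes, all within the four ring atoms, and these same four atoms make up the ring of reacting atoms at the transition state.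

A sceptic wants to know what the words mean before taking any number: charges are IAO charges and bond orders are Wiberg bond orders in the IAO basis, at B3LYP-D3(BJ)/def2-SVP on the data set's geometries.

How wide has the ring opened at the saddle point? The calculation gives a C5-C9 distance of 2.26 Å at the transition state. Is anything left of that bond at such a separation? The calculation finds a C5-C9 bond order of 0.42, and C5-C9 stands at 56% of its change in bond order.

What of the three bonds that remain? The calculation gives a C8-C9 bond order of 1.26, a C8-C2 bond order of 1.46 and a C2-C5 bond order of 1.21.

The two atoms that part bear different groups: C5 has an amino group, C9 has none. Does the charge divide unevenly between them? The calculation gives C9 with a charge of -0.24 e and C5 with a charge of 0.17 e.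

Which side does the saddle point look like? On the calculated bond orders, this is a central transition state.

Only now is it worth asking about energies, and the convention has to be stated before them: what follows is electronic energy at B3LYP-D3/TZVP in the gas phase wherever nothing else is named, with each barrier counted from the reactant as the data set optimised it on its own. Bond orders and charges are ours, at B3LYP-D3(BJ)/def2-SVP on the geometries of the RGD1 data set; the energies are that set's own, at B3LYP-D3/TZVP; the set assigned the saddle point to this reaction with a trained classifier, and it reports no path followed from it at a DFT level. The data set lists this step in the opposite direction: the side told here as the reactant is the one that it lists as the product, and the barrier told here is counted from the data set's own energies of the saddle point and of that side.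

How high is the climb to the opened ring? The calculation gives a 25.2 kcal/mol barrier in electronic energy at B3LYP-D3/TZVP in the gas phase (above the reactant as the data set optimised it on its own).

How do ring and open chain compare? The calculation gives a reaction energy of -11.5 kcal/mol in electronic energy at B3LYP-D3/TZVP in the gas phase (between the molecules of the two sides, each as the data set optimised it on its own).

What does the way back cost, closing the chain to the four-membered ring? The calculation gives a reverse barrier of 36.7 kcal/mol in electronic energy at B3LYP-D3/TZVP in the gas phase (above the product as the data set optimised it on its own).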